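Look first at what sits on the reacting atoms of `Cl[C:2]#[N+:4][O-:5]` and `COC[C:8]#[N:3]`. In the first molecule a chlorine sits on C2, and C2 is triply bonded to N4. N4 carries the formal positive charge and is bonded to O5, which carries the formal negative charge. In the second molecule a methoxymethyl group sits on C8, and C8 is triply bonded to N3. Now look at the product, `COC[c:8]1[o:5][n:4][c:2](Cl)[n:3]1`. Its ring has five atoms: C8, O5, N4, C2 and N3. Two bonds form, C2-N3 and O5-C8, and the chlorine and the methoxymethyl group stay on their carbons.

The step drawn here, read from left to right, is a 1,3-dipolar cycloaddition of a nitrile oxide to a nitrile.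

How high is the pass between these two ends? And which number do you quote, given one saddle point and several kinds of energy? To fix the ground, what follows is electronic energy at ωB97M-V/def2-TZVP on geometries from B3LYP-D3(BJ)/def2-SVP in the gas phase wherever nothing else is named, with each barrier counted from the separated molecules. On that footing the step has a barrier of 8.7 kcal/mol in electronic energy above the separated molecules at ωB97M-V/def2-TZVP//B3LYP-D3(BJ)/def2-SVP in the gas phase.

Now walk up the ladder of energies, one rung at a time. The first rung is a barrier of 9.5 kcal/mol in electronic energy with zero-point energy above the separated molecules at ωB97M-V/def2-TZVP//B3LYP-D3(BJ)/def2-SVP in the gas phase. The second rung is a barrier of 8.6 kcal/mol in enthalpy above the separated molecules at ωB97M-V/def2-TZVP//B3LYP-D3(BJ)/def2-SVP in the gas phase. Then comes a barrier of 22.5 kcal/mol in free energy (harmonic, 1 atm) above the separated molecules at ωB97M-V/def2-TZVP//B3LYP-D3(BJ)/def2-SVP in the gas phase. What does that step on the ladder look like at the level of the geometries? Going from electronic energy to free energy (harmonic, 1 atm) at B3LYP-D3(BJ)/def2-SVP in the gas phase raises the barrier, counted from the separated molecules, by 13.8 kcal/mol.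

What about the soft vibrations? The treatment of low modes after Grimme gives each vibration an entropy between that of a harmonic oscillator and that of a free rotor, closer to the rotor the softer the vibration, while zero-point energy and enthalpy stay harmonic. With that treatment you read a barrier of 21.7 kcal/mol in free energy (low modes after Grimme, 1 atm) above the separated molecules at ωB97M-V/def2-TZVP//B3LYP-D3(BJ)/def2-SVP in the gas phase.

Next, change the standard state. The harmonic treatment then gives a barrier of 20.6 kcal/mol in free energy (harmonic, 1 M) above the separated molecules at ωB97M-V/def2-TZVP//B3LYP-D3(BJ)/def2-SVP in the gas phase. The treatment after Grimme gives a barrier of 19.9 kcal/mol in free energy (low modes after Grimme, 1 M) above the separated molecules at ωB97M-V/def2-TZVP//B3LYP-D3(BJ)/def2-SVP in the gas phase.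

Now go back to the bare electronic energy, keep the geometries and change the level. What do you see? With the saddle point and the minima on both sides kept as optimised at B3LYP-D3(BJ)/def2-SVP, the barrier in electronic energy above the separated molecules in the gas phase comes to 5.4 kcal/mol at B3LYP-D3(BJ)/def2-SVP, 7.5 kcal/mol at B3LYP-D3(BJ)/def2-TZVP, 11.6 kcal/mol at ωB97X-D/def2-TZVP and 8.7 kcal/mol at ωB97M-V/def2-TZVP. How far does each level stand from the one that made the geometries? Take them in turn: set against B3LYP-D3(BJ)/def2-SVP, B3LYP-D3(BJ)/def2-TZVP//B3LYP-D3(BJ)/def2-SVP raises the barrier, counted from the separated molecules, by 2.1 kcal/mol, both in electronic energy in the gas phase. Then the next one: set against B3LYP-D3(BJ)/def2-SVP, ωB97X-D/def2-TZVP//B3LYP-D3(BJ)/def2-SVP raises the barrier, counted from the separated molecules, by 6.2 kcal/mol, both in electronic energy in the gas phase.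

Where does the step lead? The step ends with a reaction energy of -56.6 kcal/mol in electronic energy between the minima at the two ends of the path at B3LYP-D3(BJ)/def2-SVP in the gas phase. The calculation also finds a reaction energy of -62.3 kcal/mol in electronic energy between the minima at the two ends of the path at ωB97M-V/def2-TZVP//B3LYP-D3(BJ)/def2-SVP in the gas phase.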